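The forecaster's first thought on seeing the structures was that a three-atom unit would close a ring onto an alkene in one go. The drawn reaction is `[CH:7]#[N+:6][NH-:8].C/[CH:9]=[CH:3]/[N+](=O)[O-]>>C[C@H:9]1[CH:7]=[N:6][NH:8][C@@H:3]1[N+](=O)[O-]`. To fix the names, partner A is `[CH:7]#[N+:6][NH-:8]`, which bears N6, C7 and N8, and partner B is `C/[CH:9]=[CH:3]/[N+](=O)[O-]`, which bears C3 and C9. In the drawing C7 is the carbon end of the three-atom chain, N6 sits in the middle with a formal positive charge, and N8 is the nitrogen end with a formal negative charge. On the alkene, C3 bears the nitro group and C9 bears the methyl group. Two new bonds are needed, C7-C9 and N8-C3, and nothing has to be broken. The product `C[C@H]1C=NN[C@@H]1[N+](=O)[O-]` is a five-membered ring.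

The forecaster reasoned that the nitro group pulls electrons out of the alkene, and that C9 should therefore be the position open to attack. It thought that the carbon end of the three-atom partner would carry the largest share of the occupied frontier orbital. From this the forecaster concluded that the main contact would be C7 reaching for C9, and that the nitrogen end should still be at a greater distance from C3. The methyl group on C9 was expected to slow the approach slightly, but the forecaster judged that the pull of the nitro group would outweigh it. The forecaster argued that the unsubstituted three-atom partner is a very reactive species meeting a strongly activated alkene, so the climb should cost few kilocalories. It reasoned further that an uneven closure with charge flowing between the partners would bring the barrier down again. With so reactive a pair the forecaster pictured a transition state that would come early, with the alkene expected to be still close to its starting shape.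

Now to the computed structure of the saddle point, where the reacting atoms form a ring of five atoms. The carbon-carbon contact comes out as C7-C9 measuring 2.20 Å at the transition state, against C7-C9 measuring 1.52 Å at the product end of the path. On that distance, the blind forecast of 2.15 Å for C7-C9 at the transition state is 0.05 Å shorter than the calculated value and counts as a hit. The optimised structure then has N8-C3 measuring 2.49 Å, to be set beside N8-C3 measuring 1.42 Å at the product end of the path. The blind forecast of 2.50 Å for N8-C3 at the transition state is 0.01 Å longer than the calculated value and counts as a hit.

Lengths tell only part of how much bonding is in place, and for the rest a convention is needed: bond orders are Wiberg bond orders in the IAO basis and charges are IAO charges, at B3LYP-D3(BJ)/def2-SVP. By that measure C7-C9 stands at 32% of its change in bond order at the transition state, and N8-C3 stands at 18% of its change in bond order. The old multiple bonds can be read the same way, the alkene bond appearing as C9-C3 with a bond order of 1.56 and the chain showing C7-N6 with a bond order of 2.13. Over the pair of new bonds, the two forming bonds have made 25% of their change in bond order on average. As to where on the path the saddle point lies, the blind forecast that the transition state would be early holds: this is an early transition state.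

The orbitals and the charge flow can be looked at next. In the calculation the gap from the HOMO of partner B to the LUMO of partner A at B3LYP-D3(BJ)/def2-SVP, 7.3 eV, is larger than the gap from the HOMO of partner A to the LUMO of partner B at B3LYP-D3(BJ)/def2-SVP, 4.1 eV. Electron density moves across the new contacts: partner A has given up 0.14 e of charge at the transition state. On the attacking carbon this appears as a charge of -0.27 e on C7 at the reactant end of the path and a charge of -0.11 e on C7 at the transition state.

What remains is the cost of getting there. For the bookkeeping, energies are given in electronic energy at ωB97X-D/def2-TZVP//B3LYP-D3(BJ)/def2-SVP in the gas phase, unless something else is named, and a barrier is counted from the separated molecules. Ring closure comes with a -67.5 kcal/mol reaction energy in electronic energy between the separate, relaxed molecules of the two sides at ωB97X-D/def2-TZVP//B3LYP-D3(BJ)/def2-SVP in the gas phase. For the climb itself the calculation finds a barrier in electronic energy above the separated molecules at ωB97X-D/def2-TZVP//B3LYP-D3(BJ)/def2-SVP in the gas phase that comes to 6.3 kcal/mol. Set against this number, the blind forecast of 8.0 kcal/mol for the barrier in electronic energy above the separated molecules at ωB97X-D/def2-TZVP//B3LYP-D3(BJ)/def2-SVP in the gas phase lies 1.7 kcal/mol over the calculated value and counts as a hit.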